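In the step `C/[N:8]=[CH:7]/[CH:5]=[C:4](/c1ccccc1Cl)[CH3:1]>>C[NH:8]/[CH:7]=[CH:5]\[C:4](c1ccccc1Cl)=[CH2:1]`, the bond H1-N8 has to form and the bond H1-C1 has to break. C1 is the methyl carbon on C4, and C4 also bears the chlorophenyl ring. N8 is the imine nitrogen and carries a methyl group of its own. Between these two ends runs the chain C1, C4, C5, C7, N8, and the drawn bonds along it change as well: C1-C4 rises to a double bond, C4-C5 drops to a single bond, C5-C7 rises to a double bond, and C7-N8 drops to a single bond. As drawn, from left to right, this step is a [1,5] sigmatropic shift of hydrogen from a methyl group, cis to the imine carbon and facing the lone pair of nitrogen, to the nitrogen of a 1-azadiene, giving a dienamine.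

The saddle point and the minima on both sides were optimised at B3LYP-D3(BJ)/def2-SVP, in gas phase, and each other level named below is a single point on those geometries. How high is the barrier to carrying H1 across from C1 to N8? How far does that number differ from level to level on these structures? And what separates the two ends of the step?

For everything that comes next, unless something else is named, barriers are counted from the reactant at its lowest located minimum and given in electronic energy, in the gas phase, at B3LYP-D3(BJ)/def2-SVP.

The opening single point keeps the functional of the optimisation and takes another basis set: set against B3LYP-D3(BJ)/def2-SVP, B3LYP-D3(BJ)/def2-TZVP//B3LYP-D3(BJ)/def2-SVP raises the barrier, counted from the reactant at its lowest located minimum, by 2.8 kcal/mol; both barriers are in electronic energy in the gas phase. The next functional comes with two basis sets. For the first of them, set against B3LYP-D3(BJ)/def2-SVP, M06-2X/6-31G(d)//B3LYP-D3(BJ)/def2-SVP raises the barrier, counted from the reactant at its lowest located minimum, by 5.5 kcal/mol; both barriers are in electronic energy in the gas phase. For the second, set against B3LYP-D3(BJ)/def2-SVP, M06-2X/def2-TZVP//B3LYP-D3(BJ)/def2-SVP raises the barrier, counted from the reactant at its lowest located minimum, by 4.4 kcal/mol; both barriers are in electronic energy in the gas phase. Another functional keeps the basis set of the optimisation: set against B3LYP-D3(BJ)/def2-SVP, PBE0-D3(BJ)/def2-SVP//B3LYP-D3(BJ)/def2-SVP lowers the barrier, counted from the reactant at its lowest located minimum, by 1.8 kcal/mol; both barriers are in electronic energy in the gas phase. The remaining level brings a functional and a basis set of its own: set against B3LYP-D3(BJ)/def2-SVP, ωB97X-D/6-311+G(d,p)//B3LYP-D3(BJ)/def2-SVP raises the barrier, counted from the reactant at its lowest located minimum, by 4.2 kcal/mol; both barriers are in electronic energy in the gas phase.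

Now the barriers themselves, in the same order of levels. One set of structures, the saddle point and the minima on both sides as optimised at B3LYP-D3(BJ)/def2-SVP, gives a barrier in electronic energy above the reactant at its lowest located minimum in the gas phase of 26.3 kcal/mol at B3LYP-D3(BJ)/def2-SVP, 29.1 kcal/mol at B3LYP-D3(BJ)/def2-TZVP, 31.8 kcal/mol at M06-2X/6-31G(d), 30.7 kcal/mol at M06-2X/def2-TZVP, 24.5 kcal/mol at PBE0-D3(BJ)/def2-SVP and 30.5 kcal/mol at ωB97X-D/6-311+G(d,p).

The two ends of the step remain. The calculation gives a reaction energy that comes to 1.3 kcal/mol in electronic energy between the reactant and the product, each at its lowest located minimum at B3LYP-D3(BJ)/def2-SVP in the gas phase, and beside it stands a reaction energy that comes to 2.8 kcal/mol in electronic energy between the reactant and the product, each at its lowest located minimum at B3LYP-D3(BJ)/def2-TZVP//B3LYP-D3(BJ)/def2-SVP in the gas phase. Next in the sequence come a reaction energy that comes to 6.2 kcal/mol in electronic energy between the reactant and the product, each at its lowest located minimum at M06-2X/6-31G(d)//B3LYP-D3(BJ)/def2-SVP in the gas phase and a reaction energy that comes to 2.8 kcal/mol in electronic energy between the reactant and the product, each at its lowest located minimum at M06-2X/def2-TZVP//B3LYP-D3(BJ)/def2-SVP in the gas phase. The remaining two entries are a reaction energy that comes to 1.1 kcal/mol in electronic energy between the reactant and the product, each at its lowest located minimum at PBE0-D3(BJ)/def2-SVP//B3LYP-D3(BJ)/def2-SVP in the gas phase and a reaction energy that comes to 2.9 kcal/mol in electronic energy between the reactant and the product, each at its lowest located minimum at ωB97X-D/6-311+G(d,p)//B3LYP-D3(BJ)/def2-SVP in the gas phase.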